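How high is the barrier of the step `CC[c:3]1o[cH:4][cH:6][cH:9]1.FC[CH:1]=[O:2]>>CC[C@@:3]12O[C@@H:4]([CH:6]=[CH:9]1)[O:2][C@H:1]2CF`, and what does that number stand for?

In `CC[c:3]1[cH:9][cH:6][cH:4]o1` an ethyl group sits on C3, one of the two ring carbons bonded to the ring oxygen, and C4, the other such carbon, carries a hydrogen. In `[O:2]=[CH:1]CF` the carbonyl carbon C1 carries a fluoromethyl group and a hydrogen, and it is double-bonded to O2. Two bonds form, C3-C1 and C4-O2, and the ring oxygen ends up bridging C3 and C4 in `CC[C@@:3]12[CH:9]=[CH:6][C@@H:4]([O:2][C@H:1]1CF)O2`. C1-O2 drops to a single bond. C9-C6 rises to a double bond, while C3-C9 and C4-C6 drop to single bonds. The transition state is endo, and its reacting atoms form a ring of six atoms.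

As drawn, from left to right, this step is a hetero-Diels-Alder reaction of a diene with a heterodienophile.

The forecaster reasoned that the step would destroy the stabilisation of the five-membered ring. It expected the strong carbonyl double bond to return less energy than a carbon-carbon double bond would. The forecaster judged the aldehyde weakly activated. It thought this pairing far from strongly polarized. Such costs should make the step a hard one. The forecaster reasoned that the two new sigma bonds would outweigh the loss, so the product should lie below the separated molecules.

Now the energies: unless something else is named, barriers are counted from the separated molecules and given in electronic energy, in the gas phase, at ωB97M-V/def2-TZVP//B3LYP-D3(BJ)/def2-SVP. The calculation finds a barrier that comes to 20.2 kcal/mol above the separated molecules, in electronic energy at ωB97M-V/def2-TZVP//B3LYP-D3(BJ)/def2-SVP in the gas phase. The blind forecast of 27.0 kcal/mol for the barrier in electronic energy above the separated molecules at ωB97M-V/def2-TZVP//B3LYP-D3(BJ)/def2-SVP in the gas phase proved 6.8 kcal/mol too high.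

The first correction to the bare electronic energy is vibrational, and here the saddle point has a barrier that comes to 22.5 kcal/mol above the separated molecules, in electronic energy with zero-point energy at ωB97M-V/def2-TZVP//B3LYP-D3(BJ)/def2-SVP in the gas phase. The enthalpy of activation is the heat content of the saddle point minus that of the separated molecules, with zero-point and thermal energies and the pressure-volume term included. The next entry is a barrier that comes to 21.4 kcal/mol above the separated molecules, in enthalpy at ωB97M-V/def2-TZVP//B3LYP-D3(BJ)/def2-SVP in the gas phase. The harmonic treatment then brings a barrier that comes to 36.3 kcal/mol above the separated molecules, in free energy (harmonic, 1 atm) at ωB97M-V/def2-TZVP//B3LYP-D3(BJ)/def2-SVP in the gas phase. Handling the low modes after Grimme brings a barrier that comes to 36.3 kcal/mol above the separated molecules, in free energy (low modes after Grimme, 1 atm) at ωB97M-V/def2-TZVP//B3LYP-D3(BJ)/def2-SVP in the gas phase. A change of standard state gives, in the harmonic treatment, a barrier that comes to 34.4 kcal/mol above the separated molecules, in free energy (harmonic, 1 M) at ωB97M-V/def2-TZVP//B3LYP-D3(BJ)/def2-SVP in the gas phase. With the low modes after Grimme, that change gives a barrier that comes to 34.4 kcal/mol above the separated molecules, in free energy (low modes after Grimme, 1 M) at ωB97M-V/def2-TZVP//B3LYP-D3(BJ)/def2-SVP in the gas phase.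

The step leads to the product. The path ends with a reaction energy that comes to 2.7 kcal/mol between the minima at the two ends of the path, in electronic energy at ωB97M-V/def2-TZVP//B3LYP-D3(BJ)/def2-SVP in the gas phase. The geometry method gives a reaction energy that comes to 8.2 kcal/mol between the minima at the two ends of the path, in electronic energy at B3LYP-D3(BJ)/def2-SVP in the gas phase. The separated species have a reaction energy that comes to -1.9 kcal/mol between the separate, relaxed molecules of the two sides, in electronic energy at ωB97M-V/def2-TZVP//B3LYP-D3(BJ)/def2-SVP in the gas phase. The blind forecast of -6.0 kcal/mol for the reaction energy in electronic energy between the separate, relaxed molecules of the two sides at ωB97M-V/def2-TZVP//B3LYP-D3(BJ)/def2-SVP in the gas phase proved 4.1 kcal/mol too low.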